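The bonds to be made and broken, named by their atom labels, are read from the reaction as drawn: `CCC(=O)CC[C@@:2](C)([CH3:7])[Se@@:5](C)=[O:6]>>CCC(=O)CC[C:2](C)=[CH2:7].C[Se:5][OH:6]`. As drawn, from left to right, this step is a selenoxide syn elimination.

The left side holds one molecule, an open-chain ketone. Its carbonyl carbon carries an ethyl group on one side and, on the other, a two-carbon link to C2. C2 bears the selenium atom Se5 and the methyl carbon C7, and it has no hydrogen of its own. Se5 carries a methyl group and is doubly bonded to the oxygen O6. H7 is one of the three hydrogens on C7. In this molecule C7, C2, Se5 and O6 make an unbroken chain of four atoms, with H7 on one end and the oxygen that receives it at the other.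

The one new bond on the product side is H7-O6. H7-C7 breaks, and C2-Se5 breaks. C7-C2 rises to a double bond. Between selenium and oxygen the drawing has a double bond on the left and a single bond on the right. The right side holds two molecules. One is a ketone whose chain ends in an alkene, with C7 as its methylene end. The other is a small selenium compound in which Se5 carries a methyl group and a hydroxyl group made of O6 and the former H7.

The level is B3LYP-D3(BJ)/def2-SVP in the gas phase, for geometries and harmonic frequencies too; for both reaction energies the reactant side's energy is taken off the product side's: a difference between the separate, relaxed molecules of the two sides; the class is one in which one molecule becomes two; each species counts as an ideal gas at 1 atm, 298.15 K. The correction of this step is -16.5 kcal/mol: its reaction energy is 7.5 kcal/mol in electronic energy and -9.0 kcal/mol in free energy. By itself the entropy term is -15.0 kcal/mol: each of the two products has translation and rotation of its own, where the one reactant had a single share; the rest of the correction, -1.5 kcal/mol, is zero-point energy and thermal enthalpy. Class aside, over 8,144 computed steps in which one molecule becomes two, none larger than 24 non-hydrogen atoms, around a median of -15.1 kcal/mol, four in five of the corrections lie from -17.1 kcal/mol to -13.3 kcal/mol; a step of an unknown class can go by this: take 15.1 kcal/mol off its electronic reaction energy, give or take 2.0 kcal/mol. The margin is too narrow for some kinds of splitting, though, which take off about 18 kcal/mol. Set apart as this class, 106 counted steps show a median correction of -15.1 kcal/mol, with -16.4 kcal/mol to -14.1 kcal/mol for four in five; the step told here stands under that range. For a further step of the class: take 15.1 kcal/mol off its electronic reaction energy to obtain the one in free energy; margin 1.3 kcal/mol, as far as that range reaches from the median; neither margin says how accurate a reaction energy is at this level: each measures the spread of the correction. The coarser rule, worked on this step, gives -7.6 kcal/mol where the calculation has -9.0 kcal/mol: 1.4 kcal/mol apart, inside the coarser rule's margin of 2.0 kcal/mol. By the class's rule the estimate is 7.5 kcal/mol less 15.1 kcal/mol, or -7.6 kcal/mol: a gap of 1.4 kcal/mol to the computed -9.0 kcal/mol, outside that rule's margin of 1.3 kcal/mol; here the two rules come equally near.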